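The bonds to track in `CC(=O)O/[CH:9]=[CH:8]/[CH:4]=[CH:6]/C.C/[CH:5]=[CH:3]\C=O>>CC(=O)O[C@H:9]1[CH:8]=[CH:4][C@@H:6](C)[C@H:5](C)[C@@H:3]1C=O`: C6-C5 and C9-C3 form, C4-C8 rises to a double bond, C6-C4 drops to a single bond, C8-C9 drops to a single bond, and C5-C3 drops to a single bond. The step drawn here, read from left to right, is a Diels-Alder reaction.

Reading the labels off once more to keep them straight: the diene `CC(=O)O/[CH:9]=[CH:8]/[CH:4]=[CH:6]/C` carries the acetoxy group on C9 and a methyl group on C6, and the dienophile `C/[CH:5]=[CH:3]\C=O` carries the formyl group on C3 and a methyl group on C5. C9, C8, C4, C6, C5 and C3 end up in one ring of six atoms. The transition state is exo, with formyl as the reference group, and s-cis.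

What I want to pin down: How high is the saddle point above the two separated molecules? How far does that number move when the level changes and the structures stay put? And where does the step land?

A barrier needs its convention written beside it, every time. What follows is electronic energy at ωB97M-V/def2-TZVP on geometries from B3LYP-D3(BJ)/def2-SVP in the gas phase, with each barrier counted from the separated molecules, wherever nothing else is named. For this saddle point the calculation gives a barrier that comes to 21.4 kcal/mol in electronic energy above the separated molecules at ωB97M-V/def2-TZVP//B3LYP-D3(BJ)/def2-SVP in the gas phase.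

That is one correct number among several for the same saddle point. Next comes the change of level alone. Level after level on the same structures (the saddle point and the minima on both sides, from B3LYP-D3(BJ)/def2-SVP), the barrier in electronic energy above the separated molecules in the gas phase reads 15.1 kcal/mol at B3LYP-D3(BJ)/def2-SVP, 27.5 kcal/mol at B3LYP/6-31G(d), 20.7 kcal/mol at M06-2X/def2-TZVP, 13.7 kcal/mol at PBE0-D3(BJ)/def2-SVP and 21.4 kcal/mol at ωB97M-V/def2-TZVP. Now the gaps, one at a time, with their signs kept. For the first entry in my notes, in electronic energy in the gas phase, the change from B3LYP-D3(BJ)/def2-SVP to B3LYP/6-31G(d)//B3LYP-D3(BJ)/def2-SVP raises the barrier, counted from the separated molecules, by 12.4 kcal/mol. Second, in electronic energy in the gas phase, the change from B3LYP-D3(BJ)/def2-SVP to M06-2X/def2-TZVP//B3LYP-D3(BJ)/def2-SVP raises the barrier, counted from the separated molecules, by 5.6 kcal/mol. Third, in electronic energy in the gas phase, the change from B3LYP-D3(BJ)/def2-SVP to PBE0-D3(BJ)/def2-SVP//B3LYP-D3(BJ)/def2-SVP lowers the barrier, counted from the separated molecules, by 1.4 kcal/mol.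

Now to where the step leads. The path runs on from the saddle point to `CC(=O)O[C@H:9]1[CH:8]=[CH:4][C@@H:6](C)[C@H:5](C)[C@@H:3]1C=O`, where the ring is closed, C4-C8 is the double bond left in the ring, and the acetoxy group, both methyl groups and the formyl group stand on ring carbons. That end of the path brings a reaction energy that comes to -39.5 kcal/mol in electronic energy between the minima at the two ends of the path at ωB97M-V/def2-TZVP//B3LYP-D3(BJ)/def2-SVP in the gas phase. A second value is a reaction energy that comes to -32.1 kcal/mol in electronic energy between the minima at the two ends of the path at B3LYP-D3(BJ)/def2-SVP in the gas phase.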